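Make and break in `C/[N:9]=[CH:8]\[C:6](O)=[C:7](\C)N>>C[N:9]1[CH:8]=[C:6](O)[C@@:7]1(C)N`: C7-N9 forms, C6-C7 drops to a single bond, C8-N9 drops to a single bond, and C6-C8 rises to a double bond. A class means here the same pattern of bonds that form, break or change their order, between the same elements; its members are steps of two public data sets, computed anew. The reactant is one open-chain molecule whose backbone runs N9, C8, C6, C7. N9 carries a methyl group and is double-bonded to C8. C8 carries one hydrogen and is joined to C6 by a single bond. C6 carries a hydroxyl group and is double-bonded to C7. C7 carries a methyl group and an amino group. So the backbone has a carbon-nitrogen double bond at one end and a carbon-carbon double bond at the other, and N9 and C7, its two end atoms, are the pair that join. There are no formal charges on either side, and the reactant has no ring. The atom count is the same on both sides, so reactant and product are isomers. Every substituent stays on the atom that carries it in the reactant: the methyl group on N9, the hydrogen on C8, the hydroxyl group on C6, the methyl and amino groups on C7. At the saddle point the reacting atoms form a ring of four atoms: N9, C8, C6 and C7. What is new in the product is a four-membered ring of N9, C8, C6 and C7, closed by C7-N9. C7 now bears four singly bonded neighbours, N9, C6, the methyl group and the amino group, and is a stereocentre. N9 now bears three single bonds, to its methyl group, C8 and C7. The ring's double bond joins C8 and C6, the carbons bearing the hydrogen and the hydroxyl group. Electronic energies in the gas phase, barriers from the minimum at the reactant end of the path; both levels on geometries from B3LYP-D3(BJ)/def2-SVP. The barrier of this step: 58.3 kcal/mol at M06-2X/def2-TZVP; 55.9 kcal/mol at ωB97M-V/def2-TZVP; the move, -2.4 kcal/mol. Among the 261 steps of its class computed alike the median move is -1.6 kcal/mol; between -2.2 kcal/mol and -1.2 kcal/mol lie eight of ten: this step lies under the lower end of that span. The barrier at M06-2X/def2-TZVP with the class's median added came within 0.6 kcal/mol of the barrier at ωB97M-V/def2-TZVP in eight of ten or more of these steps: allow for as much on a next step of the class. This step's own sum, 56.7 kcal/mol, misses its barrier at ωB97M-V/def2-TZVP by 0.8 kcal/mol: more than the allowance; taken as it is, the barrier at M06-2X/def2-TZVP misses that at ωB97M-V/def2-TZVP by 2.4 kcal/mol; this step is itself among the 261 steps counted.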